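`COC(=O)[C:9](C)=[N+:5]=[N-:7].COC(=O)OC[C:2]#[CH:6]`

The bonds to make are C9-C2 and N7-C6, and I read them off the reaction as drawn: `COC(=O)[C:9](C)=[N+:5]=[N-:7].COC(=O)OC[C:2]#[CH:6]>>COC(=O)OC[C:2]1=[CH:6][N:7]=[N:5][C@@:9]1(C)C(=O)OC`. No bond breaks outright. C9-N5 drops to a single bond. C2-C6 goes from the triple bond of the alkyne to a double bond. As drawn, from left to right, this step is a 1,3-dipolar cycloaddition of a diazo compound to an alkyne. C9 carries the methyl group and the ester group. N7 is the end nitrogen. C6 is the end carbon of the alkyne, with its hydrogen, and C2 carries the methylene of the carbonate side chain. The product is drawn with a five-membered ring of C2, C6, N7, N5 and C9.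

Now the saddle point. There the reacting atoms form a ring of five atoms. I take this saddle point and the minima on both sides as optimised at B3LYP-D3(BJ)/def2-SVP. Every other level is a single point on those optimised structures. So I have two questions. How high is the barrier at each level? And what is the reaction energy at each?

Here the level is B3LYP-D3(BJ)/def2-SVP in the gas phase, energies are told in electronic energy and a barrier is measured from the separated molecules, save where something else is named. I begin at the level of the geometry, which gives a 9.3 kcal/mol barrier at B3LYP-D3(BJ)/def2-SVP in the gas phase, in electronic energy, above the separated molecules. For the two sides I write down a -52.8 kcal/mol reaction energy at B3LYP-D3(BJ)/def2-SVP in the gas phase, in electronic energy, between the separate, relaxed molecules of the two sides.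

The first single point keeps the basis set of the geometry's level. Here I find a 19.0 kcal/mol barrier at B3LYP/def2-SVP//B3LYP-D3(BJ)/def2-SVP in the gas phase, in electronic energy, above the separated molecules. The two sides stand at a -41.4 kcal/mol reaction energy at B3LYP/def2-SVP//B3LYP-D3(BJ)/def2-SVP in the gas phase, in electronic energy, between the separate, relaxed molecules of the two sides. From B3LYP-D3(BJ)/def2-SVP to B3LYP/def2-SVP//B3LYP-D3(BJ)/def2-SVP the barrier, counted from the separated molecules, rises by 9.7 kcal/mol; both barriers are in electronic energy in the gas phase.

Now I keep the functional and change the basis set. The calculation finds an 18.3 kcal/mol barrier at B3LYP/6-31G(d)//B3LYP-D3(BJ)/def2-SVP in the gas phase, in electronic energy, above the separated molecules. Beside it I note a -44.2 kcal/mol reaction energy at B3LYP/6-31G(d)//B3LYP-D3(BJ)/def2-SVP in the gas phase, in electronic energy, between the separate, relaxed molecules of the two sides. From B3LYP-D3(BJ)/def2-SVP to B3LYP/6-31G(d)//B3LYP-D3(BJ)/def2-SVP the barrier, counted from the separated molecules, rises by 9.0 kcal/mol; both barriers are in electronic energy in the gas phase.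

I stay on that basis set and change the functional. This single point yields a 12.7 kcal/mol barrier at M06-2X/6-31G(d)//B3LYP-D3(BJ)/def2-SVP in the gas phase, in electronic energy, above the separated molecules. With it comes a -57.5 kcal/mol reaction energy at M06-2X/6-31G(d)//B3LYP-D3(BJ)/def2-SVP in the gas phase, in electronic energy, between the separate, relaxed molecules of the two sides. From B3LYP-D3(BJ)/def2-SVP to M06-2X/6-31G(d)//B3LYP-D3(BJ)/def2-SVP the barrier, counted from the separated molecules, rises by 3.4 kcal/mol; both barriers are in electronic energy in the gas phase.

Back to the basis set of the geometry's level, with another functional. I get a 9.1 kcal/mol barrier at PBE0-D3(BJ)/def2-SVP//B3LYP-D3(BJ)/def2-SVP in the gas phase, in electronic energy, above the separated molecules. Next to that stands a -60.3 kcal/mol reaction energy at PBE0-D3(BJ)/def2-SVP//B3LYP-D3(BJ)/def2-SVP in the gas phase, in electronic energy, between the separate, relaxed molecules of the two sides. From B3LYP-D3(BJ)/def2-SVP to PBE0-D3(BJ)/def2-SVP//B3LYP-D3(BJ)/def2-SVP the barrier, counted from the separated molecules, moves by 0.2 kcal/mol: the two values count as about the same; both barriers are in electronic energy in the gas phase.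

One level remains, with a functional and a basis set of its own. It has a 14.6 kcal/mol barrier at ωB97M-V/def2-TZVP//B3LYP-D3(BJ)/def2-SVP in the gas phase, in electronic energy, above the separated molecules. I record a -53.6 kcal/mol reaction energy at ωB97M-V/def2-TZVP//B3LYP-D3(BJ)/def2-SVP in the gas phase, in electronic energy, between the separate, relaxed molecules of the two sides. From B3LYP-D3(BJ)/def2-SVP to ωB97M-V/def2-TZVP//B3LYP-D3(BJ)/def2-SVP the barrier, counted from the separated molecules, rises by 5.3 kcal/mol; both barriers are in electronic energy in the gas phase.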